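In `C/[CH:3]=[CH:1]/C(F)(F)F.C[C:8](=[O:5])[O:2][OH:10]>>C[C@@H:3]1[C@@H:1](C(F)(F)F)[O:10]1.C[C:8]([OH:5])=[O:2]`, the bonds to be made are C3-O10, C1-O10 and H10-O5, and the bonds to be broken are O10-H10 and O10-O2. As drawn, from left to right, this step is an epoxidation of an alkene by a peracid (the Prilezhaev reaction). On the left stand the alkene `C/[CH:3]=[CH:1]/C(F)(F)F` and the peracid `C[C:8](=[O:5])[O:2][OH:10]`. In the alkene, the double bond joins C3 and C1; C3 carries a methyl group and a hydrogen, and C1 carries a trifluoromethyl group and a hydrogen. In the peracid, C8 carries a methyl group, the doubly bonded O5 and the singly bonded O2, and O2 is linked through O10 to H10. On the right stand the epoxide `C[C@H:3]1[O:10][C@@H:1]1C(F)(F)F` and the carboxylic acid `C[C:8](=[O:2])[OH:5]`. The epoxide is a three-membered ring of two carbons and one oxygen. O10 leaves O2 and passes to the alkene, where it bridges C3 and C1, and C3-C1 drops to a single bond. H10 leaves O10 and passes to O5. In the carboxylic acid, O2-C8 rises to a double bond and C8-O5 drops to a single bond. All energies are electronic energies in the gas phase; both levels are run on one set of geometries, from B3LYP-D3(BJ)/def2-SVP; a reaction energy is the difference between the separate, relaxed molecules of the two sides. This step's reaction energy is -52.6 kcal/mol at M06-2X/def2-TZVP and -49.3 kcal/mol at ωB97M-V/def2-TZVP: a shift of +3.3 kcal/mol. Within the class, over 503 counted steps, the shift has its median at +3.1 kcal/mol; +2.5 kcal/mol to +3.8 kcal/mol holds eight of ten; this step, one of those counted, lies inside that span. As to a further step of the class, add 3.1 kcal/mol to its reaction energy at M06-2X/def2-TZVP to estimate the one at ωB97M-V/def2-TZVP, usually to within 0.7 kcal/mol, that span's farthest reach from its median; what the margin covers is the shift's spread among the counted steps, not the error of either level. This step by the rule: -52.6 kcal/mol plus 3.1 kcal/mol comes to -49.5 kcal/mol, where ωB97M-V/def2-TZVP gives -49.3 kcal/mol, 0.2 kcal/mol away, inside the margin.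

How often such an estimate holds was counted on some computed cases of the class; for further cases it may hold less often.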